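What does it cost to close this ring? Here is the step as drawn: `[CH2:3](CCC[N:7](CC)CCN(CC)S(c1cccc2c1ccnc2)(=O)=O)[Br:5]>>c1cncc2c1c(ccc2)S(=O)(=O)N(CC[N+:7]1([CH2:3]CCC1)CC)CC.[Br-:5]`. As drawn, the step is a ring closure in which an amine drives out bromide from its own chain.

Reading the drawing, one bond has to form, N7-C3, and one has to break, C3-Br5. N7 carries three groups: an ethyl group, a two-carbon link to the sulfonamide nitrogen, and a four-carbon chain that holds bromine on C3. C3 itself is a methylene carbon bonded to Br5, two hydrogens and the next chain carbon. The sulfonamide nitrogen bears a second ethyl group and the sulfonyl group with its isoquinoline ring, and none of these atoms appears in the bond changes. The product holds a five-membered ring. Its nitrogen, N7, bears a formal positive charge, and bromide stands apart as the anion.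

The structures on either side give C3-Br5 at 1.95 Å in the path's first minimum and N7-C3 measuring 1.53 Å at the path's product end. How close do N7 and C3 come at the saddle point, and how stretched is C3-Br5 there? The computed saddle point has lengths of 2.00 Å for N7-C3 and 2.53 Å for C3-Br5 in the transition structure.

In what follows, GFN2-xTB provided the bond orders, of Wiberg's kind. How much bonding sits in each of the two changing bonds at the transition state? The computation returns a bond order of 0.35 for N7-C3 at the saddle, beside a bond order of 0.53 for C3-Br5.

Now back to the price of the ring. For the energies, the measure is gas-phase free energy (low modes after Grimme, 298 K, 1 atm), from the minimum at the start of the path, unless noted. Both geometries and energies were computed with OrbMol v2, a neural network potential. Closing the ring faces a 25.0 kcal/mol barrier. Where do the products stand? This step carries a reaction energy of 5.0 kcal/mol, between the path's two minima, with the products together as an ion pair. A single initial conformer stands behind the barrier. The potential imitates ωB97M-V/def2-TZVPD. The reaction energy is uphill only because nothing solvates the ions in the gas phase: in a polar solvent such a ring closure runs downhill, to the ammonium salt.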